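`O=[CH:3]c1no[cH:8][cH:4]1`

Student: How high is the barrier when the aldehyde hydrogen of this isoxazole moves onto the ring, and how does the number move when I change the level of theory?

Tutor: Begin with the ring of atoms in which the bonds change. At the saddle point the reacting atoms form a ring of five atoms, and H3 is the atom that travels within it. Now read the reactant, `O=[CH:3]c1no[cH:8][cH:4]1`. C3 is the carbonyl carbon of the aldehyde group and it carries H3. C3 is attached to the ring carbon next to nitrogen. That carbon is bonded to C4, and C4 is bonded to C8, the ring carbon next to the ring oxygen.

Next read the product, `[O+]#[C:3]C1=[CH:4][CH2:8]O[N-]1`. The former H3 now stands on C8. The bond C3-H3 breaks, and the bond C8-H3 forms. C8 has become a methylene carbon between C4 and the ring oxygen, and C8-C4 drops to a single bond. The double bond in the ring is now drawn from C4 to the carbon that bears C3. What remains at C3 is drawn with a triple bond to a positively charged oxygen, and the ring nitrogen is drawn with a negative charge. A neutral molecule with no formal charges has turned into one drawn with two of them.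

That leaves three questions. How high is the climb to the saddle point? Where does the product lie against the reactant? And what do the other levels say of the same path?

One convention comes before any number: energies are given in electronic energy at B3LYP-D3(BJ)/def2-SVP in the gas phase, unless something else is named, and a barrier is counted from the minimum at the reactant end of the path. For the climb the calculation gives a 133.8 kcal/mol barrier in electronic energy above the minimum at the reactant end of the path at B3LYP-D3(BJ)/def2-SVP in the gas phase. For the product end it gives a reaction energy of 75.8 kcal/mol in electronic energy between the minima at the two ends of the path at B3LYP-D3(BJ)/def2-SVP in the gas phase.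

The saddle point and the minima on both sides were optimised once, and every other level is a single point on those geometries. Take the parent functional in the same basis set as the nearest neighbour by name. There the calculation gives a 135.2 kcal/mol barrier in electronic energy above the minimum at the reactant end of the path at B3LYP/def2-SVP//B3LYP-D3(BJ)/def2-SVP in the gas phase, and going from B3LYP-D3(BJ)/def2-SVP to B3LYP/def2-SVP//B3LYP-D3(BJ)/def2-SVP, in electronic energy in the gas phase, raises the barrier, counted from the minimum at the reactant end of the path, by 1.4 kcal/mol. The product end comes with a reaction energy of 75.8 kcal/mol in electronic energy between the minima at the two ends of the path at B3LYP/def2-SVP//B3LYP-D3(BJ)/def2-SVP in the gas phase.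

Then come two other functionals, both with the other basis set. With one of them the calculation finds that going from B3LYP-D3(BJ)/def2-SVP to M06-2X/def2-TZVP//B3LYP-D3(BJ)/def2-SVP, in electronic energy in the gas phase, raises the barrier, counted from the minimum at the reactant end of the path, by 5.8 kcal/mol. Its product end comes with a reaction energy of 81.2 kcal/mol in electronic energy between the minima at the two ends of the path at M06-2X/def2-TZVP//B3LYP-D3(BJ)/def2-SVP in the gas phase. With the other, the calculation finds that going from B3LYP-D3(BJ)/def2-SVP to ωB97M-V/def2-TZVP//B3LYP-D3(BJ)/def2-SVP, in electronic energy in the gas phase, raises the barrier, counted from the minimum at the reactant end of the path, by 3.3 kcal/mol. Its product end comes with a reaction energy of 81.2 kcal/mol in electronic energy between the minima at the two ends of the path at ωB97M-V/def2-TZVP//B3LYP-D3(BJ)/def2-SVP in the gas phase.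

To see all four barriers side by side, the calculation finds that on the geometries optimised at B3LYP-D3(BJ)/def2-SVP, the saddle point's and those of the minima on both sides, the barrier in electronic energy above the minimum at the reactant end of the path in the gas phase comes to 135.2 kcal/mol at B3LYP/def2-SVP, 139.6 kcal/mol at M06-2X/def2-TZVP, 137.1 kcal/mol at ωB97M-V/def2-TZVP and 133.8 kcal/mol at B3LYP-D3(BJ)/def2-SVP.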